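Start with what sits on the reacting carbons. One molecule, `O=[C:6]=[CH:4]F`, is fluoroketene: C4 carries a fluorine and a hydrogen, and C6 next to it is the carbonyl carbon, with no substituent at all beyond its oxygen. The other molecule, `O=[C:9]=[CH:1]C(F)(F)F`, is a ketene with a trifluoromethyl group: C1 carries that group and a hydrogen, and C9 next to it is again a carbonyl carbon with nothing on it but oxygen. Each molecule therefore brings a two-carbon unit with one substituted end and one carbonyl end. The fluorine stands directly on a reacting carbon, while the three fluorines of the other molecule stand one carbon away from one.

The whole change, written as one equation, is `O=[C:6]=[CH:4]F.O=[C:9]=[CH:1]C(F)(F)F>>O=[C:6]1[C@@H:4](F)[C:9](=O)[C@@H:1]1C(F)(F)F`. C4-C9 forms between the fluorine-bearing carbon of fluoroketene and the carbonyl carbon of the other ketene, and C6-C1 forms between the carbonyl carbon of fluoroketene and the carbon bearing the trifluoromethyl group. C4-C6 drops to a single bond, and C1-C9 drops to a single bond. The two carbon-oxygen double bonds are drawn unchanged.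

The product, `O=[C:9]1[C@H:4](F)[C:6](=O)[C@H:1]1C(F)(F)F`, is a four-membered ring of carbon atoms with two ketone groups. Going round it, the atoms run C6, C4, C9, C1 and back to C6. The two carbonyl carbons therefore lie across the ring from each other, and so do the two substituted carbons. C4 keeps its fluorine and its hydrogen, and it now stands between the two carbonyl carbons. C1 keeps its trifluoromethyl group and its hydrogen, and it stands between the same two carbonyl carbons on the other side of the ring.

As drawn, this reaction is a [2+2] cycloaddition of two ketenes to a cyclobutane-1,3-dione; a card of that class is counted over 40 such reactions that we have computed ourselves, each with a path that joins its two ends; all of them pair two ketenes with at most one group each. A barrier counts from the separated molecules; all energies are electronic, at ωB97M-V/def2-TZVP//B3LYP-D3(BJ)/def2-SVP in the gas phase. The card's median barrier is 16.1 kcal/mol, and eight of ten of its barriers lie between 8.6 kcal/mol and 20.6 kcal/mol. Tried on its own members, each left out in turn, the median of the others misses the calculated barrier by 4.3 kcal/mol on the mean; 25% of these estimates lie within two kcal/mol. Made without this reaction, the estimate is 15.8 kcal/mol. The calculation gives a barrier of 16.5 kcal/mol. That lies inside the span of the card's middle eight tenths. The estimate came out 0.7 kcal/mol too low, a miss smaller than the card's mean error of 4.3 kcal/mol. At the saddle point, C4-C9: between 1.70 Å and 1.91 Å in eight of ten of the card's reactions, 1.76 Å by the card's estimate, 1.67 Å in the calculation; C6-C1: between 2.57 Å and 2.84 Å in eight of ten of the card's reactions, 2.70 Å by the card's estimate, 2.71 Å in the calculation. Judged by how far the bond changes have come, the transition state is central.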